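Bonds by label, from `C[CH:3]([OH:7])[C:2](N)(O)[O:1]O>>C[CH:3]([O:1]O)[C:2](N)(O)[OH:7]`: C2-O7 and C3-O1 form, C2-O1 and C3-O7 break. Sorted by what happens to the bonds, this step stands with steps that start from one molecule, from two public data sets, recomputed alike, in which likewise two carbon-oxygen bonds form and two carbon-oxygen bonds break. In the steps of one class the same bonds change and the same ones share an atom; the members have at most 9 non-hydrogen atoms.

Now the reactant, `C[CH:3]([OH:7])[C:2](N)(O)[O:1]O`, which I read as a neutral, open three-carbon chain with a single bond at every link. C3 is the middle carbon: it bears the methyl group, one hydrogen and a hydroxyl group, and O7 is the oxygen of that hydroxyl. C2 is the end carbon and carries no hydrogen: it bears an amino group, an unlabelled hydroxyl group and a hydroperoxy group. O1 is the inner oxygen of that hydroperoxy group, the one attached to C2, and its outer oxygen ends in hydrogen. C2 and C3 are neighbours, so O1 and O7 start out on adjacent carbons. At the saddle point the reacting atoms form a ring of four atoms: C2, O1, C3 and O7. In the product, `C[CH:3]([O:1]O)[C:2](N)(O)[OH:7]`, C3 now bears the hydroperoxy group through the new bond to O1, and C2 now bears two hydroxyl groups and the amino group, with O7 in one of those hydroxyls.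

The geometries come from B3LYP-D3(BJ)/def2-SVP; the barriers, electronic energies in the gas phase, count from the minimum at the reactant end of the path. The barrier of this step: 77.5 kcal/mol at M06-2X/def2-TZVP; 73.0 kcal/mol at ωB97M-V/def2-TZVP; the move, -4.5 kcal/mol. Among the 127 steps of its class computed alike the median move is -5.4 kcal/mol; between -6.3 kcal/mol and -3.8 kcal/mol lie eight of ten: this step lies inside that span. For a next step of this class computed alike: add the class's median to the barrier at M06-2X/def2-TZVP and allow for 1.6 kcal/mol: in eight of ten or more of these steps the sum lay that near the barrier at ωB97M-V/def2-TZVP. If nothing is added, this step's barrier at M06-2X/def2-TZVP is 4.5 kcal/mol off the one at ωB97M-V/def2-TZVP; with the median added the sum reads 72.1 kcal/mol and misses by 0.9 kcal/mol: within the allowance. This step is one of the 127 steps counted.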